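Which bonds are made and broken in `[BH3-:8][NH3+:6].CCOC[CH:5]=[O:7]>>[BH2:8][NH2:6].CCOC[CH2:5][OH:7]`, and how high is the barrier of this step?

Two bonds have to be made, H6-O7 and H8-C5, and two have to be broken, H6-N6 and B8-H8. As drawn, from left to right, this step is a transfer of two hydrogens from an amine borane to a carbonyl group.

Start with the molecule on the left. It is ammonia borane, a boron atom B8 joined directly to a nitrogen atom N6. Each of these two atoms carries three hydrogens, and the drawing puts a formal negative charge on B8 and a formal positive charge on N6. Two of the six hydrogens are named here after the atoms they start on, H8 on B8 and H6 on N6. The other four remain where they are, two on boron and two on nitrogen.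

Its partner is ethoxyacetaldehyde, an open chain with no ring. The reacting end is the aldehyde group: carbon C5 bears one hydrogen and a double bond to oxygen O7, and O7 carries nothing further. The third substituent on C5 is a methylene group, and that methylene is tied to the ether oxygen of an ethoxy group. None of the bonds in the ethoxy group changes in this step.

Each named hydrogen goes to a different atom of the aldehyde group: H8 passes from B8 to C5, and H6 passes from N6 to O7. The pair leaves two bonded atoms, B8 and N6, and arrives on two bonded atoms, C5 and O7.

C5-O7 drops to a single bond. The aldehyde group has become an alcohol: C5 now bears the former H8 as a new hydrogen, and O7 bears the former H6 as a hydroxyl hydrogen. On the other side stands aminoborane, with two hydrogens on B8, two on N6, and formal charges gone from both atoms.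

The geometries come from B3LYP-D3(BJ)/def2-SVP; the barriers, electronic energies in the gas phase, count from the complex of the two partners. From the separated molecules this step's barrier at B3LYP-D3(BJ)/def2-SVP reads -1.7 kcal/mol: the minus sign means that the saddle point lies below them; they first bind to a complex 10.8 kcal/mol below them, and from that complex the barriers here are counted. Keep basis-set superposition in mind: with a double-zeta basis, partners that sit close use each other's basis functions, so the complex and the saddle point both come out a few kcal/mol too low relative to the separated molecules. 9.1 kcal/mol at B3LYP-D3(BJ)/def2-SVP, 13.1 kcal/mol at ωB97M-V/def2-TZVP: this step's barrier moves by +4.0 kcal/mol between the two. Among the 155 steps of its class computed alike the median move is +3.4 kcal/mol; between +2.4 kcal/mol and +4.3 kcal/mol lie eight of ten: this step lies inside that span. A next step of this class computed alike: its barrier at B3LYP-D3(BJ)/def2-SVP plus the class's median, give or take 1.0 kcal/mol, is what to expect at ωB97M-V/def2-TZVP: it held in eight of ten or more of these steps. For this step the sum is 12.5 kcal/mol and the barrier at ωB97M-V/def2-TZVP 13.1 kcal/mol: 0.6 kcal/mol apart, within the allowance; with nothing added the two barriers lie 4.0 kcal/mol apart; this step is one of the 155 steps counted.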